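`C[C:2]#[N+:6][CH2-:5].C[C:8](Oc1ccccc1)=[CH2:3]`

First partner: C2 carries a methyl group and is triple-bonded to N6, which has the formal plus charge; C5, next to N6, is a methylene end with the formal minus charge. Second partner: C8 carries a methyl group and a phenoxy group, and its double bond runs to the terminal methylene C3. Whole step as drawn: `C[C:2]#[N+:6][CH2-:5].C[C:8](Oc1ccccc1)=[CH2:3]>>C[C:2]1=[N:6][CH2:5][CH2:3][C@:8]1(C)Oc1ccccc1`.

As drawn, from left to right, this step is a 1,3-dipolar cycloaddition of a nitrile ylide to an alkene. Two bonds form, C2-C8 and C5-C3, and C8-C3 drops to a single bond. The product is a five-membered ring with a carbon-nitrogen double bond.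

What should the climb look like from the structures alone? The forecaster judged the ylide to be among the most reactive of its kind. It reasoned that the frontier orbital gap to simple alkenes would be small. The forecaster thought the phenoxy and methyl groups on C8 would raise the alkene's highest occupied orbital and narrow that gap. It assumed this partner would help less than an electron-poor one would. For the overall energy, the forecaster reasoned that the ylide's charge separation would be quenched. It argued that the negative end was poorly stabilized and that two pi bonds would give way to two new single bonds. The step should then be downhill.

Convention for everything below: unless something else is named, barriers are counted from the separated molecules and given in electronic energy, in the gas phase, at ωB97M-V/def2-TZVP//B3LYP-D3(BJ)/def2-SVP.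

The calculation finds a 10.0 kcal/mol barrier at ωB97M-V/def2-TZVP//B3LYP-D3(BJ)/def2-SVP in the gas phase, in electronic energy, above the separated molecules. The blind forecast of 9.0 kcal/mol for the barrier in electronic energy above the separated molecules at ωB97M-V/def2-TZVP//B3LYP-D3(BJ)/def2-SVP in the gas phase lies 1.0 kcal/mol under the calculated value and counts as a hit.

Now the other kinds of energy for the same saddle point. The first correction leaves a 10.8 kcal/mol barrier at ωB97M-V/def2-TZVP//B3LYP-D3(BJ)/def2-SVP in the gas phase, in electronic energy with zero-point energy, above the separated molecules. The next stop is a 10.4 kcal/mol barrier at ωB97M-V/def2-TZVP//B3LYP-D3(BJ)/def2-SVP in the gas phase, in enthalpy, above the separated molecules. After that comes a 23.6 kcal/mol barrier at ωB97M-V/def2-TZVP//B3LYP-D3(BJ)/def2-SVP in the gas phase, in free energy (harmonic, 1 atm), above the separated molecules. The low-mode treatment gives a 24.0 kcal/mol barrier at ωB97M-V/def2-TZVP//B3LYP-D3(BJ)/def2-SVP in the gas phase, in free energy (low modes after Grimme, 1 atm), above the separated molecules.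

A standard state is the reference pressure or concentration at which every species is taken when its free energy is counted, and for dissolved species that is a fixed molar concentration. Switching to the molar state gives a 21.7 kcal/mol barrier at ωB97M-V/def2-TZVP//B3LYP-D3(BJ)/def2-SVP in the gas phase, in free energy (harmonic, 1 M), above the separated molecules. Its low-mode partner is a 22.1 kcal/mol barrier at ωB97M-V/def2-TZVP//B3LYP-D3(BJ)/def2-SVP in the gas phase, in free energy (low modes after Grimme, 1 M), above the separated molecules.

Next question: where does the count start? Up to here it starts from the separated molecules. The other zero is the complex of the two partners. Counted from the complex of the two partners the barrier in electronic energy at B3LYP-D3(BJ)/def2-SVP in the gas phase is 5.2 kcal/mol higher than counted from the separated molecules. One caution: in a basis of this size each partner borrows the other's basis functions once the two are close, which lowers the complex and the transition state by a few kcal/mol against the separated molecules (basis-set superposition). That covers the gap between the two zeros.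

Now the saddle point as seen from the other minimum. From there it carries a 13.1 kcal/mol barrier at ωB97M-V/def2-TZVP//B3LYP-D3(BJ)/def2-SVP in the gas phase, in electronic energy, above the complex of the two partners. The same saddle point also carries a 16.7 kcal/mol barrier at ωB97M-V/def2-TZVP//B3LYP-D3(BJ)/def2-SVP in the gas phase, in free energy (harmonic, 1 M), above the complex of the two partners. With the low modes after Grimme it carries a 15.1 kcal/mol barrier at ωB97M-V/def2-TZVP//B3LYP-D3(BJ)/def2-SVP in the gas phase, in free energy (low modes after Grimme, 1 M), above the complex of the two partners.

Last, where the step leads. The path has a reaction energy of -70.6 kcal/mol at ωB97M-V/def2-TZVP//B3LYP-D3(BJ)/def2-SVP in the gas phase, in electronic energy, between the minima at the two ends of the path. The calculation also holds a reaction energy of -62.2 kcal/mol at B3LYP-D3(BJ)/def2-SVP in the gas phase, in electronic energy, between the minima at the two ends of the path. The step has a reaction energy of -74.8 kcal/mol at ωB97M-V/def2-TZVP//B3LYP-D3(BJ)/def2-SVP in the gas phase, in electronic energy, between the separate, relaxed molecules of the two sides. The blind forecast of -58.0 kcal/mol for the reaction energy in electronic energy between the separate, relaxed molecules of the two sides at ωB97M-V/def2-TZVP//B3LYP-D3(BJ)/def2-SVP in the gas phase lies 16.8 kcal/mol over the calculated value.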